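Two bonds have to form and one has to break in `c1coc([C:8]#[CH:6])c1.C1CO[BH:1]O1>>c1coc(/[CH:8]=[CH:6]/[B:1]2OCCO2)c1`: C6-B1 and C8-H1 form, and B1-H1 breaks. Between the two carbons, C6-C8 is drawn triple on the left side and double on the right. As drawn, from left to right, this step is a hydroboration of an alkyne by a free monomeric borane, boron and hydrogen adding to one side over four centres. Partner A is `[CH:6]#[C:8]c1ccco1`, which bears C6 and C8, and partner B is `[BH:1]1OCCO1`, which bears B1 and H1. On partner A, C8 carries the furan ring and C6 carries its own hydrogen; on partner B, B1 is bonded to H1 and to two ring oxygens. The product has B1 on the terminal carbon C6 and the former H1 on C8, next to the furan ring. Do the two new bonds grow at one pace, or does one of them run on? Which partner gives up electrons on the way, and what does it cost to bend each molecule into shape? How high is the climb, and where does the step end?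

Partner B starts with B1-H1 measuring 1.20 Å at the reactant end of the path. The saddle point has lengths of 1.78 Å for C6-B1 and 1.69 Å for C8-H1 and 1.27 Å for B1-H1 at the transition state. In the calculation, the path runs in one stage. Charges are IAO charges and bond orders are Wiberg bond orders in the IAO basis, at B3LYP-D3(BJ)/def2-SVP. How far has each bond travelled at that point? C6-B1 has made 50% of its change in bond order at the transition state, C8-H1 has made 17% of its change in bond order, and B1-H1 has made 32% of its change in bond order. Which of the two new bonds has come further? C6-B1 is further along than C8-H1 at the transition state: the bond order of C6-B1 at the transition state, 0.52, is larger than that of C8-H1, 0.16. At the transition state, C6-B1 is further along than B1-H1. On average the three forming and breaking bonds stand at 33% of their change in bond order at the transition state, and the saddle point is early.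

Which partner supplies electrons to the other? Partner A has given up 0.19 e of charge at the transition state, and partner B has taken up 0.19 e of charge at the transition state. On the ring-bearing carbon the calculation has -0.04 e on C8 at the reactant end of the path and 0.09 e on C8 at the transition state. Do the frontier orbitals single out one direction? The gap from the HOMO of partner A to the LUMO of partner B at B3LYP-D3(BJ)/def2-SVP, 7.0 eV, and the gap from the HOMO of partner B to the LUMO of partner A at B3LYP-D3(BJ)/def2-SVP, 6.9 eV, are about the same.

For what follows, energies are given in electronic energy at ωB97M-V/def2-TZVP//B3LYP-D3(BJ)/def2-SVP in the gas phase and a barrier is counted from the separated molecules, unless something else is named. What does the bending cost? The electronic distortion energy of partner B at B3LYP-D3(BJ)/def2-SVP in the gas phase, 26.7 kcal/mol, is larger than that of partner A, 8.6 kcal/mol. Once distorted, the two partners meet with an electronic interaction energy of -0.9 kcal/mol between the two distorted partners at the transition state at B3LYP-D3(BJ)/def2-SVP in the gas phase. The calculation gives a barrier of 36.8 kcal/mol at ωB97M-V/def2-TZVP//B3LYP-D3(BJ)/def2-SVP in the gas phase, in electronic energy, above the separated molecules. The step ends at a reaction energy of -53.7 kcal/mol at ωB97M-V/def2-TZVP//B3LYP-D3(BJ)/def2-SVP in the gas phase, in electronic energy, between the separate, relaxed molecules of the two sides.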